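`CCOC(=O)[C:2]#[N+:6][O-:3].COC[C:7]#[N:5]`

The ring in which the bonds change holds five atoms, C2, N6, O3, C7 and N5, and the step as drawn is `CCOC(=O)[C:2]#[N+:6][O-:3].COC[C:7]#[N:5]>>CCOC(=O)[c:2]1[n:6][o:3][c:7](COC)[n:5]1`. The step drawn here, read from left to right, is a 1,3-dipolar cycloaddition of a nitrile oxide to a cyano group. On the left, C2 is triply bonded to N6, N6 carries a formal positive charge and O3 a formal negative one, while C7 is triply bonded to N5. The ester group stays on C2 and the methoxymethyl group stays on C7. Two bonds must form to close the ring, C2-N5 and O3-C7, and the drawn product carries no formal charges.

How high does the saddle point lie on the way to this ring? How many values can that height take, and what does each one count? Every value below belongs to one and the same saddle point; only the way of counting differs.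

Energies are given in electronic energy at ωB97M-V/def2-TZVP//B3LYP-D3(BJ)/def2-SVP in the gas phase and a barrier is counted from the separated molecules, unless something else is named. For this step the calculation finds a barrier that comes to 12.6 kcal/mol above the separated molecules, in electronic energy at ωB97M-V/def2-TZVP//B3LYP-D3(BJ)/def2-SVP in the gas phase.

Zero-point energy is the vibrational energy that a molecule retains in its lowest vibrational state. Counting that term, the step has a barrier that comes to 13.0 kcal/mol above the separated molecules, in electronic energy with zero-point energy at ωB97M-V/def2-TZVP//B3LYP-D3(BJ)/def2-SVP in the gas phase. Enthalpy is the next kind, with a barrier that comes to 12.7 kcal/mol above the separated molecules, in enthalpy at ωB97M-V/def2-TZVP//B3LYP-D3(BJ)/def2-SVP in the gas phase. Free energy comes after it, and the harmonic treatment gives a barrier that comes to 25.2 kcal/mol above the separated molecules, in free energy (harmonic, 1 atm) at ωB97M-V/def2-TZVP//B3LYP-D3(BJ)/def2-SVP in the gas phase. A companion figure comes from the level of the geometries: going from electronic energy to free energy (harmonic, 1 atm) at B3LYP-D3(BJ)/def2-SVP in the gas phase raises the barrier, counted from the separated molecules, by 12.6 kcal/mol. Treating the low modes after Grimme, the calculation arrives at a barrier that comes to 26.2 kcal/mol above the separated molecules, in free energy (low modes after Grimme, 1 atm) at ωB97M-V/def2-TZVP//B3LYP-D3(BJ)/def2-SVP in the gas phase.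

The standard state is the remaining variable of this kind. The harmonic treatment then gives a barrier that comes to 23.3 kcal/mol above the separated molecules, in free energy (harmonic, 1 M) at ωB97M-V/def2-TZVP//B3LYP-D3(BJ)/def2-SVP in the gas phase. The treatment of the low modes after Grimme gives a barrier that comes to 24.3 kcal/mol above the separated molecules, in free energy (low modes after Grimme, 1 M) at ωB97M-V/def2-TZVP//B3LYP-D3(BJ)/def2-SVP in the gas phase.

What becomes of the electronic barrier when the geometries stay in place and the method of the energy evaluation changes? The barrier in electronic energy above the separated molecules in the gas phase, always with the saddle point and the minima on both sides as optimised at B3LYP-D3(BJ)/def2-SVP, comes to 9.1 kcal/mol at B3LYP-D3(BJ)/def2-SVP, 11.7 kcal/mol at B3LYP-D3(BJ)/def2-TZVP, 14.0 kcal/mol at M06-2X/6-311+G(d,p), 9.2 kcal/mol at PBE0-D3(BJ)/def2-SVP and 12.6 kcal/mol at ωB97M-V/def2-TZVP. Taking the level of the geometries as the reference, in electronic energy in the gas phase, the change from B3LYP-D3(BJ)/def2-SVP to B3LYP-D3(BJ)/def2-TZVP//B3LYP-D3(BJ)/def2-SVP raises the barrier, counted from the separated molecules, by 2.6 kcal/mol. Likewise, in electronic energy in the gas phase, the change from B3LYP-D3(BJ)/def2-SVP to M06-2X/6-311+G(d,p)//B3LYP-D3(BJ)/def2-SVP raises the barrier, counted from the separated molecules, by 4.9 kcal/mol. The third comparison runs the same way: in electronic energy in the gas phase, the change from B3LYP-D3(BJ)/def2-SVP to PBE0-D3(BJ)/def2-SVP//B3LYP-D3(BJ)/def2-SVP moves the barrier, counted from the separated molecules, by 0.1 kcal/mol: the two values count as about the same.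

The medium remains to be varied. What does a solvent continuum do to the height of the saddle point? For acetonitrile, at B3LYP-D3(BJ)/def2-SVP, in electronic energy, a conductor-like polarizable continuum model of acetonitrile in place of the gas phase raises the barrier, counted from the separated molecules, by 2.8 kcal/mol. With the second model of that solvent, at B3LYP-D3(BJ)/def2-SVP, in electronic energy, the SMD (solvation model based on density) continuum model of acetonitrile in place of the gas phase raises the barrier, counted from the separated molecules, by 2.5 kcal/mol. Turning to toluene, at B3LYP-D3(BJ)/def2-SVP, in electronic energy, a conductor-like polarizable continuum model of toluene in place of the gas phase raises the barrier, counted from the separated molecules, by 1.5 kcal/mol. The second model of toluene completes the set: at B3LYP-D3(BJ)/def2-SVP, in electronic energy, the SMD (solvation model based on density) continuum model of toluene in place of the gas phase raises the barrier, counted from the separated molecules, by 1.5 kcal/mol.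

Beyond the saddle point lies the closed ring. The step ends with a -52.7 kcal/mol reaction energy between the minima at the two ends of the path, in electronic energy at ωB97M-V/def2-TZVP//B3LYP-D3(BJ)/def2-SVP in the gas phase. The step also has a -46.5 kcal/mol reaction energy between the minima at the two ends of the path, in electronic energy at B3LYP-D3(BJ)/def2-SVP in the gas phase.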